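Start with what the forecaster could see, and what it could not. It saw the reactant `[CH2:2]=[C:7]([CH2:1]N)OO` and the product `N[C@@H:1]1[CH2:2][C@@H:7]1OO`, the list of bonds that change, the level and the medium. It saw no number of the calculation. You can read the same things off the drawings. C1 carries the amino group and the hydrogen H1. C7 carries the hydroperoxy group and is double-bonded to the methylene carbon C2. In the product C1, C2 and C7 make a ring of three carbons, and the former H1 sits on C7.

What has to happen? C1-H1 breaks. C7-H1 forms. C1-C2 forms. The double bond C7-C2 drops to a single bond. Nothing leaves the molecule.

How did the reasoning go from there? The forecaster reasoned that moving a hydrogen from one carbon to its neighbour should be costly, since both of its partial bonds would be weak on the way across. It expected a further cost from having to close a small ring and give up the double bond in the same step. The forecaster thought that the amino group might ease the departure of H1 from C1, and it thought that the hydroperoxy group might make C7 a somewhat readier taker of hydrogen. Neither effect was expected to make the step an easy one. The forecaster assumed that trading a double bond for a small ring would cost energy overall, so it expected a transition state lying toward the product side. On the lengths, it pictured the hydrogen as already closer to C7 than to C1.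

Now to the geometry of the saddle point, where the reacting atoms form a ring of four. Where is the hydrogen? The optimised structure has C7-H1 measuring 1.25 Å at the transition state. The forecast of 1.28 Å for C7-H1 came out 0.03 Å too long, which counts as a hit. On the side the hydrogen is leaving, you find C1-H1 measuring 1.60 Å. For this second distance, the forecast of 1.40 Å for C1-H1 came out 0.20 Å too short.

How high is the climb? A convention is needed before any energy: what follows is electronic energy at ωB97M-V/def2-TZVP on geometries from B3LYP-D3(BJ)/def2-SVP in the gas phase wherever nothing else is named, with each barrier counted from the minimum at the reactant end of the path. The calculation gives a 64.0 kcal/mol barrier in electronic energy above the minimum at the reactant end of the path at ωB97M-V/def2-TZVP//B3LYP-D3(BJ)/def2-SVP in the gas phase. The blind forecast of 75.0 kcal/mol for the barrier in electronic energy above the minimum at the reactant end of the path at ωB97M-V/def2-TZVP//B3LYP-D3(BJ)/def2-SVP in the gas phase came out 11.0 kcal/mol too high.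

That leaves the place of the saddle point along the path. A word on terms: by bond order is meant the Wiberg bond order in the IAO basis, by charge the IAO charge, at B3LYP-D3(BJ)/def2-SVP. Take the ring-closing bond to begin with: C1-C2 stands at 22% of its change in bond order at the transition state. Over the whole set, the three forming and breaking bonds have made 51% of their change in bond order on average. As to the position, the blind forecast that the transition state would be late does not hold: the saddle point is central.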